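`C[Se@:5](=[O:1])[C@@:6](C)(Cc1c(F)c(F)c(F)c(F)c1F)[CH3:4]`

State the barrier of the step below and say which numbers that word can mean.

Se5 carries a methyl group and a double bond to O1, and a single bond joins it to C6. C6 bears no hydrogen: its other three groups are a methyl group, a methylene link to a pentafluorophenyl ring, and the methyl carbon C4, which holds H4. The step as drawn is `C[Se@:5](=[O:1])[C@@:6](C)(Cc1c(F)c(F)c(F)c(F)c1F)[CH3:4]>>C[Se:5][OH:1].C[C:6](Cc1c(F)c(F)c(F)c(F)c1F)=[CH2:4]`. As drawn, from left to right, this step is a selenoxide syn elimination. H4-O1 forms, H4-C4 breaks, C6-Se5 breaks, Se5-O1 drops to a single bond, and C4-C6 rises to a double bond.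

Two questions are open. How high does the saddle point of this step stand, and what becomes of that height under each kind of energy? From which point does the count begin?

The level is ωB97M-V/def2-TZVP//B3LYP-D3(BJ)/def2-SVP in the gas phase, the energies are given in electronic energy and a barrier is counted from the reactant at its lowest located minimum, unless something else is named. On this convention the step has a 25.6 kcal/mol barrier at ωB97M-V/def2-TZVP//B3LYP-D3(BJ)/def2-SVP in the gas phase, in electronic energy, above the reactant at its lowest located minimum.

Zero-point energy is the energy of vibration that a molecule retains even at absolute zero. With this term included, the step has a 22.4 kcal/mol barrier at ωB97M-V/def2-TZVP//B3LYP-D3(BJ)/def2-SVP in the gas phase, in electronic energy with zero-point energy, above the reactant at its lowest located minimum. Seen from the level of the geometries, at B3LYP-D3(BJ)/def2-SVP in the gas phase, electronic energy with zero-point energy in place of electronic energy lowers the barrier, counted from the reactant at its lowest located minimum, by 3.2 kcal/mol.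

Next comes a 22.2 kcal/mol barrier at ωB97M-V/def2-TZVP//B3LYP-D3(BJ)/def2-SVP in the gas phase, in enthalpy, above the reactant at its lowest located minimum. Seen from the geometries again, at B3LYP-D3(BJ)/def2-SVP in the gas phase, enthalpy in place of electronic energy lowers the barrier, counted from the reactant at its lowest located minimum, by 3.4 kcal/mol.

Free energy then brings a 21.8 kcal/mol barrier at ωB97M-V/def2-TZVP//B3LYP-D3(BJ)/def2-SVP in the gas phase, in free energy (harmonic, 1 atm), above the reactant at its lowest located minimum. Another treatment of the low modes brings a 22.1 kcal/mol barrier at ωB97M-V/def2-TZVP//B3LYP-D3(BJ)/def2-SVP in the gas phase, in free energy (low modes after Grimme, 1 atm), above the reactant at its lowest located minimum.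

The standard state is the last thing to vary. The harmonic treatment comes to a 21.8 kcal/mol barrier at ωB97M-V/def2-TZVP//B3LYP-D3(BJ)/def2-SVP in the gas phase, in free energy (harmonic, 1 M), above the reactant at its lowest located minimum. The Grimme treatment comes to a 22.1 kcal/mol barrier at ωB97M-V/def2-TZVP//B3LYP-D3(BJ)/def2-SVP in the gas phase, in free energy (low modes after Grimme, 1 M), above the reactant at its lowest located minimum.

Now the starting point. Every barrier so far counts from the zero named at the outset. The minimum at the reactant end of the path is a starting point of its own. Counted from there, the step has a 25.4 kcal/mol barrier at ωB97M-V/def2-TZVP//B3LYP-D3(BJ)/def2-SVP in the gas phase, in electronic energy, above the minimum at the reactant end of the path.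

Where does the step lead? The path has a -4.3 kcal/mol reaction energy at ωB97M-V/def2-TZVP//B3LYP-D3(BJ)/def2-SVP in the gas phase, in electronic energy, between the minima at the two ends of the path. The calculation also returns a -5.6 kcal/mol reaction energy at B3LYP-D3(BJ)/def2-SVP in the gas phase, in electronic energy, between the minima at the two ends of the path.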